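The bonds that have to be made and broken are read from the labelled atoms of `CC(C)C[n:5]1[n:9][n:6][c:7](C(F)(F)F)[n:4]1>>CC(C)C[N-:5][N+:4]#[C:7]C(F)(F)F.[N:9]#[N:6]`. The step drawn here, read from left to right, is a loss of dinitrogen from a 2-substituted tetrazole to a nitrile imine. C7-N6 and N5-N9 are the two bonds that break, and the product side holds no bond between atoms that were unbonded in the reactant. The left side is one molecule, a five-membered ring of four nitrogens and one carbon. In this ring N5 is bonded to N9 and N4, C7 to N6 and N4, and N9 to N6. N5 carries an isobutyl group, attached through its methylene carbon, and C7 carries the trifluoromethyl group, while N4, N9 and N6 carry no substituent. The right side is two molecules. One is dinitrogen, with N9 and N6 joined by a triple bond. The other is an open chain in which a triple bond joins C7 to N4 and a single bond joins N4 to N5. In that chain N4 bears a formal positive charge and N5 a formal negative charge, whereas the reactant is drawn with no formal charges. By reaction energy is meant the difference between the separate, relaxed molecules of the two sides; the two levels differ in how the energy is computed, not in the structures: the geometries are those of B3LYP-D3(BJ)/def2-SVP; electronic energies in the gas phase are used throughout. For this step the calculation gives a reaction energy of 23.2 kcal/mol at B3LYP/def2-SVP and of 26.2 kcal/mol at B3LYP-D3(BJ)/def2-SVP; that is a shift of +3.0 kcal/mol. In this class, with 274 steps counted, the shift has its median at +3.6 kcal/mol; +2.9 kcal/mol to +4.3 kcal/mol holds eight of ten; among those counted, this step lies inside that span. On a further step of the class, the reaction energy at B3LYP-D3(BJ)/def2-SVP is estimated as the one at B3LYP/def2-SVP plus 3.6 kcal/mol, allowing 0.7 kcal/mol, that span's farthest reach from its median; the margin is on the shift between the two levels alone, not on how accurate either level is. Worked on this step, 23.2 kcal/mol plus 3.6 kcal/mol makes 26.8 kcal/mol, where B3LYP-D3(BJ)/def2-SVP gives 26.2 kcal/mol, 0.6 kcal/mol away, inside the margin.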